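`C/[CH:4]=[C:5](/C)[CH:9](N)[C:3](=O)[NH2:2]`

Let us put the bonds on the board. C4-H2 forms, while N2-H2 breaks and C9-C3 breaks. That is one new bond and two lost ones, and the drawn structures add a shift of the double bonds around them. Here is the reactant with its labels: `C/[CH:4]=[C:5](/C)[CH:9](N)[C:3](=O)[NH2:2]`. C9 carries an amino group and the amide carbon C3; C5 carries a methyl group and is double bonded to C4, which has a methyl group of its own. H2 sits on the amide nitrogen N2.

In the products we have `C[CH2:4]/[C:5](C)=[CH:9]\N` and `O=[C:3]=[NH:2]`. C9-C5 rises to a double bond, C5-C4 drops to a single bond, and C3-N2 rises to a double bond. If we count round, H2, N2, C3, C9, C5 and C4 close a ring of six atoms at the transition state.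

What do we want to know? How long are the three forming and breaking bonds at the saddle point? Which of the two breaking bonds has come further? And what does the climb cost?

The RGD1 data set reports no path followed from this saddle point at a DFT level; it assigned the saddle point to this reaction with a trained classifier. The saddle point and the energies are the set's: electronic energies at B3LYP-D3/TZVP in the gas phase, each side as the set optimised it, each molecule on its own. Ours, at B3LYP-D3(BJ)/def2-SVP on the set's geometries, are the bond orders (Wiberg, IAO basis) and the IAO charges.

For the geometry, the optimised saddle point shows 1.30 Å for C4-H2 and 1.46 Å for N2-H2 and 1.87 Å for C9-C3 at the transition state. Now the two breaking bonds, in shares of their change: N2-H2 has made 61% of its change in bond order, and C9-C3 has made 42% of its change in bond order. We can write that down plainly: N2-H2 is further along than C9-C3 at the transition state. For the new bond, C4-H2 has made 53% of its change in bond order at the transition state.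

What about the two carbon-carbon bonds of the allyl part? The calculation finds a C9-C5 bond order of 1.26 and a C5-C4 bond order of 1.28. Does the saddle point look like one side or the other? On that question, on average the three forming and breaking bonds stand at 52% of their change in bond order, and the transition state is central.

Only now the energies. The step has a 54.4 kcal/mol barrier above the reactant. Next to it on the board goes a reaction energy that comes to 11.8 kcal/mol. For the way back there is a reverse barrier above the separate products that comes to 42.6 kcal/mol.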